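Look at `[N-:9]=[N+:8]=[O:1].COC(=O)[C:3](OC(C)=O)=[CH2:6]>>COC(=O)[C@:3]1(OC(C)=O)[O:1][N:8]=[N:9][CH2:6]1` and the bonds to make and break are plain: O1-C3 and N9-C6 are new, while O1-N8 and C3-C6 each drop to a single bond. No connection in the drawing is lost outright, so all the atoms of both partners end up in one molecule.

On the left stands nitrous oxide, `[N-:9]=[N+:8]=[O:1]`, a chain of three atoms with O1 at one end, N9 at the other and N8 in the middle. As drawn, N8 carries a formal positive charge and N9 a formal negative one. Its partner is `COC(=O)[C:3](OC(C)=O)=[CH2:6]`, an alkene with two unlike carbons. C6 is a plain methylene end. C3 carries two groups: the methyl ester group, joined through its carbonyl carbon, and an acetate group, joined through oxygen.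

The two ends of the chain go onto the two carbons of the alkene: O1 goes to C3, the carbon with both groups, and N9 goes to C6, the methylene end. That closes `COC(=O)[C@:3]1(OC(C)=O)[O:1][N:8]=[N:9][CH2:6]1`, a ring of five atoms in the order O1, N8, N9, C6, C3. N9-N8 is drawn as a double bond on both sides of the arrow, and the formal charges of the chain are gone in the product. C3 is now a ring carbon with four neighbours: O1, C6, the ester carbon and the acetate oxygen. The ester and acetate groups simply ride along on C3.

At the saddle point of this step the reacting atoms O1, N8, N9, C6 and C3 form a ring of five atoms, with the carbonyl group of the methyl ester s-cis to the reacting C3-C6 double bond. How high is that pass?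

Energies are electronic, at B3LYP-D3(BJ)/def2-SVP; the barrier is counted from the complex of the two partners; each number in a solvent rests on single points at the gas-phase geometries and is set against the gas phase; 0.5 kcal/mol or less counts as about the same. For closing the ring, the calculation gives a barrier of 30.0 kcal/mol in the gas phase. C6 takes up N9 and keeps its two hydrogens. In acetonitrile the conductor-like model lowers the barrier by 0.8 kcal/mol and SMD lowers it by 1.7 kcal/mol. N8 stays between O1 and N9 on both sides of the arrow. In toluene the conductor-like model lowers the barrier by 0.4 kcal/mol and SMD lowers it by 1.0 kcal/mol: the first counts as about the same as in the gas phase. In the conductor-like model the barrier comes out about the same in acetonitrile and in toluene: 0.4 kcal/mol apart. By charge is meant the IAO charge. The labelled atoms are O1, N8 and N9 of the nitrous oxide and C3 and C6 of the alkene: O1-C3 and N9-C6 form, and O1-N8 and C3-C6 each drop to a single bond. The labelled atoms bear 0.19 e less charge, whatever its sign, at the transition state than at the reactant end of the path. Take 100 steps computed alike whose labelled atoms bear over 0.10 e less charge, signs aside, at the transition state: acetonitrile in the conductor-like model lowers the barrier in 31 of them, leaves it about the same in 35 and raises it in 34; this step is among the 31 with the lower barrier; in SMD acetonitrile lowers this step's barrier.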